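`CC(C)(C)OC[C@@:6]1(F)[N:2]=[N:1]1`

C6-N2 and C6-N1 are the two bonds that have to break in `CC(C)(C)OC[C@@:6]1(F)[N:2]=[N:1]1>>CC(C)(C)OC[C:6]F.[N:2]#[N:1]`. The step drawn here, read from left to right, is a loss of dinitrogen from a diazirine to a carbene. The reactant `CC(C)(C)OC[C:6]1(F)[N:2]=[N:1]1` has a three-membered ring. C6 is the ring carbon, and it carries a fluorine and a methylene group; the methylene is bonded to an oxygen, which bears a tert-butyl group. Each nitrogen is bonded only to C6 and to the other nitrogen. N2-N1 is drawn double in the ring and triple in the departing `N#N`. What stays behind is `CC(C)(C)OC[C:6]F`, where C6 keeps the fluorine and the methylene group.

Open questions, for later me. Do the two ring bonds to C6 stretch evenly on the way to the saddle point? How much of each bond's change has happened there? Where between reactant and product does the saddle point lie? What happens to the charge on C6? How high is the climb, and where does the step end?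

Begin with the ring itself: the optimised reactant has C6-N2 at 1.43 Å at the reactant end of the path and C6-N1 at 1.43 Å. The saddle-point structure has lengths of 1.72 Å for C6-N2 and 2.01 Å for C6-N1 at the transition state.

A note on terms before going on: by bond order is meant the Wiberg bond order in the IAO basis, by charge the IAO charge, at B3LYP-D3(BJ)/def2-SVP. The same structure carries a bond order of 0.67 for C6-N2 at the transition state and a bond order of 0.55 for C6-N1, alongside a bond order of 2.36 for N2-N1. As for progress, C6-N2 has made 32% of its change in bond order, and C6-N1 has made 44% of its change in bond order. Across the pair, the two breaking bonds have made 38% of their change in bond order on average. The two bonds are also compared by one figure, and the calculation has a synchronicity of 0.84 at the transition state.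

Now the position on the path: the saddle point is early, and the path has a single stage.

On the charge question, C6 carries a charge of 0.42 e on C6 at the reactant end of the path and a charge of 0.21 e on C6 at the transition state.

Now the energies. What follows is free energy (harmonic, 1 M) at ωB97M-V/def2-TZVP on geometries from B3LYP-D3(BJ)/def2-SVP in the gas phase wherever nothing else is named, with each barrier counted from the minimum at the reactant end of the path. The calculation gives a barrier of 34.7 kcal/mol above the minimum at the reactant end of the path, in free energy (harmonic, 1 M) at ωB97M-V/def2-TZVP//B3LYP-D3(BJ)/def2-SVP in the gas phase. For the end of the step, the computed value is a -2.1 kcal/mol reaction energy between the minima at the two ends of the path, in free energy (harmonic, 1 M) at ωB97M-V/def2-TZVP//B3LYP-D3(BJ)/def2-SVP in the gas phase.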